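How does this sulfide take up the ethyl group of ethyl bromide, and what does the path look like?

Good question; let us take it slowly and look at the drawing together: `C[S:6]Cc1ccc(F)cc1.C[CH2:2][Br:1]>>C[S@+:6](Cc1ccc(F)cc1)[CH2:2]C.[Br-:1]`. On the left, S6 carries a methyl group and a benzyl group whose ring bears a fluorine para to the benzylic carbon. C2 is a methylene carbon bonded to a methyl group and to Br1. On the right, S6 bears three carbons, namely the methyl carbon, the benzylic carbon and C2, and it has a formal positive charge. Br1 stands alone as bromide with a negative charge. So two bonds change: S6-C2 forms and C2-Br1 breaks. The step drawn here, read from left to right, is a bimolecular alkylation of a sulfide by an alkyl halide to a sulfonium salt.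

Let us follow a forecaster who saw only the structures. The forecaster reasoned that the lone pair on S6 would attack C2 from the back side and push Br1 out. It reasoned that bond making and bond breaking would share one transition state. It thought the path would run in a single stage with no intermediate. The forecaster argued that charge would separate along the path; it expected the polar medium to lower that cost without removing it. It expected that cost to show in the height of the barrier. The forecaster expected a central transition state. It reasoned that C2-Br1 would have to stretch before the neutral sulfur had committed, so that the breaking bond should change ahead of S6-C2.

Now we can open the calculation and walk along the path from the reactant end. Barriers are counted from the complex of the two partners; the geometries were optimised in that medium too; unless something else is named they are given in electronic energy, in a conductor-like polarizable continuum model of acetonitrile, at B3LYP-D3(BJ)/ma-def2-SVP (with p functions on hydrogen). One word on the bonds: by bond order is meant the Wiberg bond order in the IAO basis.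

Where does the transition state lie? The transition state comes at 49% of the stretch of the path in which the bonds change. Watch S6, C2 and Br1 there: 49% into the stretch of the path in which the bonds change, the electronic energy at B3LYP-D3(BJ)/ma-def2-SVP (with p functions on hydrogen) in a conductor-like polarizable continuum model of acetonitrile stands at 16.9 kcal/mol above the complex of the two partners; S6-C2 is 2.51 Å long (bond order 0.38), C2-Br1 is 2.58 Å long (0.42). The calculation arrives at a barrier in electronic energy above the complex of the two partners at B3LYP-D3(BJ)/ma-def2-SVP (with p functions on hydrogen) in a conductor-like polarizable continuum model of acetonitrile that comes to 16.9 kcal/mol. Beside it stands a barrier in electronic energy above the complex of the two partners at ωB97M-V/def2-TZVP//B3LYP-D3(BJ)/ma-def2-SVP (with p functions on hydrogen) in a conductor-like polarizable continuum model of acetonitrile that comes to 23.1 kcal/mol. On the height of the pass, the blind forecast of 23.0 kcal/mol for the barrier in electronic energy above the complex of the two partners at B3LYP-D3(BJ)/ma-def2-SVP (with p functions on hydrogen) in a conductor-like polarizable continuum model of acetonitrile came out 6.1 kcal/mol too high. The blind forecast that the transition state would be central holds: judged by how far the bond changes have come, the transition state is central.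

Then take S6-C2 and C2-Br1 once more: 75% into the stretch of the path in which the bonds change, the electronic energy at B3LYP-D3(BJ)/ma-def2-SVP (with p functions on hydrogen) in a conductor-like polarizable continuum model of acetonitrile stands at 11.5 kcal/mol above the complex of the two partners; S6-C2 is 2.21 Å long (bond order 0.71), C2-Br1 is 2.83 Å long (0.14). The point at 75% of that stretch is not the path's end: its energy stands 19.6 kcal/mol above the minimum at the product end of the path. The step has a -8.1 kcal/mol reaction energy in electronic energy between the minima at the two ends of the path at B3LYP-D3(BJ)/ma-def2-SVP (with p functions on hydrogen) in a conductor-like polarizable continuum model of acetonitrile. The blind forecast that the path would run in one stage holds: along the path the bonds change in one stage. As for the sequence, the forecast that C2-Br1 would change before S6-C2 along the path has the numbers leaning in its favour: the bond orders put C2-Br1 ahead, though the lead is not wide enough on every measure for a firm call.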